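Which atoms react in `C[N-:4][N+:9]#[C:1]C(F)(F)F.C[C:5]#[C:7]CO>>C[n:4]1[n:9][c:1](C(F)(F)F)[c:7](CO)[c:5]1C`, and which bonds change between them? The ring of atoms in which the bonds change has five members at the saddle point: C1, N9, N4, C5 and C7. The step drawn here, read from left to right, is a 1,3-dipolar cycloaddition of a nitrile imine to an alkyne. The nitrile imine `C[N-:4][N+:9]#[C:1]C(F)(F)F` is a chain of C1, N9 and N4. C1 bears a trifluoromethyl group and is joined by a triple bond to N9, which carries the formal positive charge. N9 is joined by a single bond to N4, which carries the formal negative charge and bears a methyl group. The alkyne `C[C:5]#[C:7]CO` has a triple bond between C5 and C7, with no hydrogen on either atom. C5 bears a methyl group, and C7 bears a hydroxymethyl group, whose hydroxyl stands as drawn on both sides of the reaction. The two ends of the chain meet the two carbons of the triple bond. Two bonds form: C1-C7 joins the carbon with the trifluoromethyl group to the carbon with the hydroxymethyl group, and N4-C5 joins the nitrogen with the methyl group to the carbon with the methyl group. No bond breaks. C1-N9 and C7-C5 are triple bonds in the reactants and are no longer triple in the product. N9 and N4 stay bonded to each other. The product, `C[n:4]1[n:9][c:1](C(F)(F)F)[c:7](CO)[c:5]1C`, is a neutral pyrazole: the ring is new, and the formal charges on N9 and N4 are gone. N4 now bears its methyl group and two ring bonds, N9 bears two ring bonds and no substituent, and each of C1, C7 and C5 keeps its group. Counted from the separated molecules; in this class two molecules meet at the saddle point; all at B3LYP-D3(BJ)/def2-SVP in the gas phase, the geometries and harmonic frequencies too. Vibrations keep half a quantum each even at absolute zero: the zero-point energy; its change on the way to the saddle point goes into the barrier. The barrier goes from 3.7 kcal/mol in electronic energy to 4.6 kcal/mol with zero-point energy: by +0.9 kcal/mol. 108 reactions of the class are counted: their median correction is +0.8 kcal/mol, and four of five run from +0.5 kcal/mol to +1.1 kcal/mol. Adding 0.8 kcal/mol to the electronic barrier of each of these reactions gave the one with zero-point energy to within 0.3 kcal/mol in at least four cases in five: the margin to keep. For this reaction the sum is 4.5 kcal/mol, the computed barrier 4.6 kcal/mol: a gap of 0.1 kcal/mol, inside the margin.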